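Which bonds have to be made and broken in `CC(C)C[C:9]1=[CH:4][C@@H:3](C)[C:1](=[O:8])[CH2:2]1>>CC(C)C[C:9](/[CH:4]=[CH:3]\C)=[CH2:2].[C-:1]#[O+:8]`? As drawn, from left to right, this step is a cheletropic loss of carbon monoxide from a cyclic ketone to a diene.

Which bonds are cut? Two break: C3-C1 and C2-C1. These are the two ring bonds at the carbonyl carbon C1, and C1 departs with its oxygen O8 still attached. No bond forms between atoms that were apart in the reactant.

What does the reactant look like? The ketone `CC(C)C[C:9]1=[CH:4][C@@H:3](C)[C:1](=[O:8])[CH2:2]1` is a ring of five carbon atoms. Read around it, they run C9, C4, C3, C1, C2 and back to C9. The carbonyl oxygen O8 stands outside the ring on C1, and the one ring double bond joins C9 and C4.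

What becomes of the bonds that remain? C4-C9 drops to a single bond. C3-C4 rises to a double bond, and C9-C2 rises to a double bond. The double bond between C9 and C4 has thus been replaced by one on each side of it. C1-O8 rises to a triple bond, drawn in carbon monoxide `[C-:1]#[O+:8]` with a formal minus charge on C1 and a formal plus charge on O8.

What is left behind? The diene `[CH2:2]=[C:9](/[CH:4]=[CH:3]\C)CC(C)C` is an open chain. Its reacting carbons run C2, C9, C4, C3, with a double bond at each end of that run and a single bond in the middle. C2 is now a methylene end.

Which groups sit on the reacting atoms? C9 carries an isobutyl group, joined through its methylene carbon, and keeps it in the diene. C3 carries a methyl group and one hydrogen, and it stands next to the carbonyl carbon. It is a stereocentre in the ketone and an alkene carbon in the diene, where C3-C4 is drawn cis, with the methyl group and C9 on the same side. C4 carries one hydrogen, and C2 carries two hydrogens on both sides of the reaction. C1 carries no hydrogen. Its two ring neighbours therefore differ as drawn: C3 bears a methyl group, and C2 is a plain methylene carbon. No hydrogen atom moves in this step.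

How far a bond has come means the share that it has made of its change in Wiberg bond order between the path's two ends; energies are electronic, at B3LYP-D3(BJ)/def2-SVP, in the gas phase, counted from the minimum at the reactant end of the path. This step's barrier is 55.9 kcal/mol and its reaction energy +27.5 kcal/mol. At the saddle point C3-C1 measures 2.10 Å (bond order 0.40) and C2-C1 measures 2.18 Å (bond order 0.38).

60%: so far, on the mean, the two breaking bonds have come at the saddle point; over 333 steps of the class, computed alike, the median is 58%, and the middle eight tenths run from 56% to 60%: this step lies at the upper edge of that span. Of these steps the half with a reaction energy of +28.4 kcal/mol or under has its saddle points at a median of 57%, the other half at 58%: in this class the two halves do not part clearly; this step is of the less uphill half. Its class beside two others computed alike, in the order of their median reaction energies; each gives that median and the median of how far the bonds have come at the saddle points: 223 steps of the kind a 1,3-dipolar cycloaddition of a nitrone to an alkyne: -43.3 kcal/mol, 31%; 43 steps of the kind a retro-Diels-Alder loss of an alkene from a bicyclooctadiene to an arene: -10.3 kcal/mol, 50%; this step's own class, 333 steps: +28.4 kcal/mol, 58%.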